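In `C[Si](C)(C)c1ccc[n:7][c:8]1[N:2]=[N+:9]=[N-:3]` the azide group sits on C8, the ring nitrogen N7 is the neighbour of C8 on one side, and the carbon on the other side carries the trimethylsilyl group. The other side of the reaction is `C[Si](C)(C)c1ccc[n:7]2[c:8]1[n:2][n:9][n:3]2`. This molecule has a five-membered ring fused to the six-membered ring. The new bond is N7-N3, between the ring nitrogen and the far end of the azide group.

The step drawn here, read from left to right, is an azide-tetrazole ring closure.

What could anyone say before a calculation? The forecaster mistakenly reasoned that the best minimum would keep the azide group turned away from N7; in an azidopyridine of this kind the group prefers to be turned toward the ring nitrogen. On that premise it expected a swing toward N7, along with the lost azide delocalization, to add to the barrier. The forecaster argued that the silyl group would raise the nucleophilicity of N7 by releasing electrons into the ring. The forecaster judged the losses in the pyridine ring and the azide group to be closely balanced by the new ring and the new sigma bond. It expected the silyl group to tip that balance toward the bicyclic product.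

A barrier means nothing until its terms are fixed. The level is ωB97M-V/def2-TZVP//B3LYP-D3(BJ)/def2-SVP in the gas phase and the energies are given in electronic energy, unless something else is named; a barrier is counted from the reactant at its lowest located minimum. On those terms the saddle point stands at a barrier in electronic energy above the reactant at its lowest located minimum at ωB97M-V/def2-TZVP//B3LYP-D3(BJ)/def2-SVP in the gas phase that comes to 19.1 kcal/mol. On the height of that saddle point, the blind forecast of 23.0 kcal/mol for the barrier in electronic energy above the reactant at its lowest located minimum at ωB97M-V/def2-TZVP//B3LYP-D3(BJ)/def2-SVP in the gas phase was 3.9 kcal/mol too high.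

Is the bare electronic energy the right number to quote? Adding the vibrational ground state brings a barrier in electronic energy with zero-point energy above the reactant at its lowest located minimum at ωB97M-V/def2-TZVP//B3LYP-D3(BJ)/def2-SVP in the gas phase that comes to 18.6 kcal/mol. Enthalpy comes next, with a barrier in enthalpy above the reactant at its lowest located minimum at ωB97M-V/def2-TZVP//B3LYP-D3(BJ)/def2-SVP in the gas phase that comes to 18.0 kcal/mol. What of free energy? The calculation brings a barrier in free energy (harmonic, 1 atm) above the reactant at its lowest located minimum at ωB97M-V/def2-TZVP//B3LYP-D3(BJ)/def2-SVP in the gas phase that comes to 19.5 kcal/mol.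

The soft vibrations need a closer look. Grimme's treatment places each vibration's entropy between that of a harmonic oscillator and that of a free rotor, closer to the rotor the softer the vibration, while zero-point energy and enthalpy stay harmonic. With it the calculation arrives at a barrier in free energy (low modes after Grimme, 1 atm) above the reactant at its lowest located minimum at ωB97M-V/def2-TZVP//B3LYP-D3(BJ)/def2-SVP in the gas phase that comes to 19.3 kcal/mol. Does the standard state matter? The harmonic treatment brings a barrier in free energy (harmonic, 1 M) above the reactant at its lowest located minimum at ωB97M-V/def2-TZVP//B3LYP-D3(BJ)/def2-SVP in the gas phase that comes to 19.5 kcal/mol.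

Does the method matter, on unchanged geometries? Keeping the structures of the saddle point and of the minima on both sides as B3LYP-D3(BJ)/def2-SVP gave them, the barrier in electronic energy above the reactant at its lowest located minimum in the gas phase is 19.1 kcal/mol at B3LYP-D3(BJ)/def2-SVP, 16.6 kcal/mol at B3LYP-D3(BJ)/6-31G(d), 22.5 kcal/mol at M06-2X/def2-TZVP, 19.0 kcal/mol at PBE0-D3(BJ)/def2-TZVP and 19.1 kcal/mol at ωB97M-V/def2-TZVP.

What does a surrounding continuum change? Going from the gas phase to the SMD (solvation model based on density) continuum model of acetonitrile at B3LYP-D3(BJ)/def2-SVP, in electronic energy, lowers the barrier, counted from the reactant at its lowest located minimum, by 1.4 kcal/mol.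

And where does the step lead? The path ends at a reaction energy of -6.6 kcal/mol in electronic energy between the minima at the two ends of the path at ωB97M-V/def2-TZVP//B3LYP-D3(BJ)/def2-SVP in the gas phase. The blind forecast of -4.0 kcal/mol for the reaction energy in electronic energy between the separate, relaxed molecules of the two sides at ωB97M-V/def2-TZVP//B3LYP-D3(BJ)/def2-SVP in the gas phase was 2.6 kcal/mol too high.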